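Let's start with the bonds in `CC[CH:4]=[C:8]=O.FC(F)(F)c1cccc([CH:2]=[O:7])c1>>CC[C@H:4]1[C:8](=O)[O:7][C@@H:2]1c1cccc(C(F)(F)F)c1`: C4-C2 and C8-O7 have to be made, and no bond has to break outright. So what gives way? Two double bonds do: C4-C8 drops to a single bond, and C2-O7 drops to a single bond.

Who are the partners? On one side you have the ketene `CC[CH:4]=[C:8]=O`, and on the other the aldehyde `[O:7]=[CH:2]c1cccc(C(F)(F)F)c1`. Now take the atoms one at a time. C4 carries the ethyl group and one hydrogen. C8 stands between C4 and the ketene oxygen, with a double bond on each side. In the aldehyde, C2 carries one hydrogen and the aryl ring, and that ring bears the trifluoromethyl group meta to C2. O7 is the carbonyl oxygen, joined to C2 alone.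

What do you get when you connect them? Join C4 to C2 and C8 to O7, and you can walk a closed path: C4, C8, O7, C2, and back to C4. The product `CC[C@H:4]1[C:8](=O)[O:7][C@@H:2]1c1cccc(C(F)(F)F)c1` holds a four-membered ring, and that ring is a beta-lactone. O7 is now the ring oxygen, and C8 is the carbonyl carbon of the ring ester, still bearing the former ketene oxygen. C4 and C2 are neighbours on the ring, with the ethyl group on C4 and the substituted aryl ring on C2, and each of them is a stereocentre as drawn. The ethyl group, the aryl ring and the trifluoromethyl group carry through unchanged.

How many steps does this take? The calculation has a single saddle point here: C4-C2 and C8-O7 form in the same step. So how high does that saddle point stand?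

Each number in a solvent rests on single points at the gas-phase geometries, in electronic energy at B3LYP-D3(BJ)/def2-SVP, and is set against the gas phase; the barrier is counted from the complex of the two partners; up to 0.5 kcal/mol counts as about the same. The calculation gives this step a barrier of 21.9 kcal/mol in the gas phase. With the conductor-like model, acetonitrile lowers the barrier by 2.8 kcal/mol; toluene lowers it by 1.4 kcal/mol. With SMD, acetonitrile lowers the barrier by 3.1 kcal/mol; toluene lowers it by 1.4 kcal/mol. The conductor-like model and SMD lie within 0.5 kcal/mol of each other in the barrier, for each solvent. The charges are IAO charges. The labelled atoms are C4 and C8 of the ketene and C2 and O7 of the aldehyde: C4-C2 and C8-O7 form at them, C4-C8 drops to a single bond, and C2-O7 drops to a single bond. Signs aside, the labelled atoms bear 0.19 e less charge at the transition state than at the reactant end of the path. Of every 100 steps computed alike whose labelled atoms bear over 0.10 e less charge, signs aside, at the transition state, acetonitrile in the conductor-like model lowers the barrier in 30, leaves it about the same in 35 and raises it in 35: this step is one of the 30 with the lower barrier; in SMD acetonitrile lowers this step's barrier.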